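`C[C:2](=[O:4])[CH:5]=[C:8]=[O:9].CC(C)[C:10]#[CH:1]>>CC(C)[c:10]1[c:8](=[O:9])[cH:5][c:2](C)[o:4][cH:1]1`

`C[C:2](=[O:4])[CH:5]=[C:8]=[O:9].FC(F)(F)[C:10]#[CH:1]>>C[c:2]1[o:4][cH:1][c:10](C(F)(F)F)[c:8](=[O:9])[cH:5]1`

As drawn, from left to right, either reaction is a [4+2] cycloaddition of an alpha-oxoketene with an alkyne to a 4H-pyran-4-one.

One change separates the two structures: the group on C10 of the alkyne, isopropyl in the isopropyl member and trifluoromethyl in the trifluoromethyl member. The other partner is the same molecule in both, an alpha-oxoketene: a ketene unit running C5, C8, O9, with C5 also carrying an acetyl group whose carbonyl is C2 and O4. The alkyne is terminal in both: C1 carries the hydrogen, C10 the group.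

Two bonds form in each member. O4-C1 joins the acetyl oxygen to the terminal alkyne carbon, and C8-C10 joins the ketene carbon to the substituted alkyne carbon. No bond breaks as drawn. O4-C2 drops to a single bond, C2-C5 rises to a double bond, C5-C8 drops to a single bond, and C1-C10 goes from a triple to a double bond.

Note for later: the changed group sits directly on C10, an atom that gains a bond.

Each member's product is a six-membered ring holding one oxygen atom. Going round it: O4, C1, C10, C8, C5, C2, and back to O4. C8 keeps O9 as the ring carbonyl, C2 carries the methyl, and C10 carries the member's own group.

Every barrier below is computed at B3LYP-D3(BJ)/def2-SVP in the gas phase; no lower barrier is named where the two lie within 1.0 kcal/mol; both members' barriers are counted from the separated molecules; each structure is optimised at B3LYP-D3(BJ)/def2-SVP, and the harmonic frequencies are computed on it at the same level; the free energies are for 298.15 K, each molecule taken as an ideal gas at 1 atm; at the saddle point the two molecules move as one: of two molecules' translation and rotation only one molecule's is left, and the free energy counts that loss where the electronic energy does not.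

The isopropyl member comes to a barrier of 15.1 kcal/mol in electronic energy, the trifluoromethyl member to one of 13.8 kcal/mol; the gap is 1.3 kcal/mol, and the lower barrier is the trifluoromethyl member's.

In free energy, the isopropyl member has a barrier of 28.4 kcal/mol and the trifluoromethyl member one of 26.3 kcal/mol: the two lie 2.1 kcal/mol apart, and the trifluoromethyl member has the lower barrier.

Between electronic energy and free energy the two barriers move by +13.3 kcal/mol (the isopropyl member) and +12.5 kcal/mol (the trifluoromethyl member); the gap, the trifluoromethyl member's barrier less the isopropyl member's, goes from -1.3 kcal/mol to -2.1 kcal/mol: a move of 0.8 kcal/mol.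

Among 299 counted pairs that 216 reactions of the class form, a gap moves by 0.5 kcal/mol in the median where a barrier moves by 12.7 kcal/mol (sizes alone), and by 0.8 kcal/mol or less in eight pairs of ten; 196 of the pairs have a gap that is called in electronic energy: in free energy the order is kept in 170 of these, turned round in none and too close to call in 26; this pair is one of those counted.

With a further pair of the class in view, the gap in free energy is estimated as the gap in electronic energy, plus or minus 0.8 kcal/mol in eight cases of ten; a single barrier is another matter: its median move, 12.7 kcal/mol, is at least twice the gap's, 0.5 kcal/mol; the 0.8 kcal/mol comes from the spread of the gaps' moves and holds nothing of the error of the harmonic treatment.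

With 0.8 kcal/mol, the move of this pair's gap lies within the 0.8 kcal/mol that eight of ten keep; and the order stands: the lower barrier is the trifluoromethyl member's in electronic energy and in free energy.

How often such an estimate holds was counted on some computed cases of the class; for further cases it may hold less often.

Outside that comparison, on the same geometries, the more reliable ωB97M-V/def2-TZVP gives electronic barriers of 23.6 kcal/mol for the isopropyl member and 21.4 kcal/mol for the trifluoromethyl member.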